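The bonds I have to make in `[O:9]=[CH2:7].CO[N:3](O)[CH2:8]C>>CO[N:3](O)[CH2:7][O:9][CH2:8]C` are C7-N3 and C8-O9; the bond I have to break is C8-N3, and C7-O9 drops to a single bond. By its class are meant the steps of two public data sets, computed anew, that share its pattern of bonds formed, broken and changed in order between the same elements.

Take the left side as a list of reagents, and there are two molecules on it. `[CH2:7]=[O:9]` is formaldehyde: C7 carries two hydrogens and its double bond to O9, and O9 carries that double bond and nothing else. The other molecule, `C[CH2:8][N:3](O)OC`, is a small neutral compound built around N3. That nitrogen has three single bonds: one to a hydroxy oxygen, one to a methoxy oxygen and one to C8. C8 is the methylene carbon of an ethyl group, which means it carries two hydrogens and a methyl group. The bonds from N3 to its two oxygens stand on neither list of changes, and the hydroxy and methoxy groups stay on N3 from left to right. The methyl group and the two hydrogens stay on C8 in the same way. No atom on either side is drawn with a formal charge.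

What has to happen is a swap of partners. N3 gives up C8 and takes C7 in its place, while C8 goes over to O9. The change is drawn as one step, with no intermediate between the two sides. At the saddle point the reacting atoms C7, O9, C8 and N3 form a ring of four atoms. In the product, `C[CH2:8][O:9][CH2:7][N:3](O)OC`, C7 now bears N3 and O9 beside its two hydrogens, and O9, once a carbonyl oxygen, is an ether oxygen between C7 and C8.

Geometries from B3LYP-D3(BJ)/def2-SVP; on them electronic energies in the gas phase, barriers from the separated molecules. This step's barrier is 63.0 kcal/mol at B3LYP/def2-SVP and 57.3 kcal/mol at B3LYP-D3(BJ)/def2-SVP: it moves by -5.7 kcal/mol. Eight of ten of the 121 steps of its class computed alike show a move between -7.3 kcal/mol and -4.1 kcal/mol, with a median of -5.4 kcal/mol: this step lies inside that span. What to allow for on a next step of this class computed alike: 1.9 kcal/mol around the barrier at B3LYP/def2-SVP with the class's median added, as in eight of ten or more of these steps. For this step too the sum came within the allowance: 57.6 kcal/mol, 0.3 kcal/mol from its barrier at B3LYP-D3(BJ)/def2-SVP; without the median added the miss is 5.7 kcal/mol; this step is itself among the 121 steps counted.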